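`c1ccc(S[C:3]([CH:8]=[CH2:1])=[CH2:5])cc1.N#C[C:6]#[C:9]C#N>>N#C[C:6]1=[C:9](C#N)[CH2:5][C:3](Sc2ccccc2)=[CH:8][CH2:1]1`

`O=S(=O)(c1ccccc1)[C:3]([CH:8]=[CH2:1])=[CH2:5].N#C[C:6]#[C:9]C#N>>N#C[C:6]1=[C:9](C#N)[CH2:5][C:3](S(=O)(=O)c2ccccc2)=[CH:8][CH2:1]1`

Read from left to right, both reactions drawn here are of one class: each is a Diels-Alder reaction with an alkyne as the dienophile.

The single change between the two structures is the group on C3. In the phenylthio member a sulfur atom links C3 to a phenyl ring; in the phenylsulfonyl member that sulfur also carries two oxygen atoms. Everything else is shared. Each diene is a chain of four carbons, running C1, C8, C3, C5, with C1-C8 and C3-C5 as its two double bonds. The partner in both members is one alkyne, with a triple bond between C6 and C9 and a cyano group on each of those two carbons.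

Two bonds form, C1-C6 and C5-C9, tying the ends of the diene to the two alkyne carbons. No bond breaks outright. C1-C8 drops to a single bond, C3-C5 drops to a single bond, C8-C3 rises to a double bond, and C6-C9 goes from a triple to a double bond. The changed group sits on C3, an inner carbon of the diene that gains no new bond itself, right next to C5, which does.

Each product is a six-membered carbon ring, running C1, C6, C9, C5, C3, C8. C1 and C5 are its two methylene carbons, C6 and C9 hold their cyano groups and a double bond between them, and C3 holds its sulfur group and a double bond to C8.

All barriers here are electronic energies in the gas phase; the energies at both levels rest on the geometries optimised at B3LYP-D3(BJ)/def2-SVP; for either member a barrier is the height above the separated molecules; no lower barrier is named where the two lie within 1.0 kcal/mol.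

At B3LYP-D3(BJ)/def2-SVP one finds a barrier of 7.6 kcal/mol for the phenylthio member and of 9.0 kcal/mol for the phenylsulfonyl member, a gap of 1.4 kcal/mol with the phenylthio member as the lower.

At ωB97M-V/def2-TZVP the barrier is 13.5 kcal/mol for the phenylthio member and 13.4 kcal/mol for the phenylsulfonyl member; with 0.1 kcal/mol between the two, the barriers are too close to call.

From B3LYP-D3(BJ)/def2-SVP to ωB97M-V/def2-TZVP the phenylthio member's barrier moves by +5.9 kcal/mol and the phenylsulfonyl member's by +4.4 kcal/mol; with its sign, as the phenylsulfonyl member's barrier less the phenylthio member's, the gap reads +1.4 kcal/mol and then -0.1 kcal/mol: a move of 1.5 kcal/mol.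

Across 215 counted pairs of 239 reactions in this class, 5.9 kcal/mol is the median size of a barrier's move and 0.5 kcal/mol that of a gap's; eight of ten gaps move by 1.0 kcal/mol or less; where the gap is called at B3LYP-D3(BJ)/def2-SVP, in 138 pairs, the order holds at ωB97M-V/def2-TZVP in 113, turns in 1 and is too close to call in 24; this pair is among those counted.

Should a further pair of this class come up, the estimate of the gap at ωB97M-V/def2-TZVP is the gap at B3LYP-D3(BJ)/def2-SVP, to within 1.0 kcal/mol in eight cases of ten; a single barrier is another matter: its median move, 5.9 kcal/mol, is at least twice the gap's, 0.5 kcal/mol; these numbers leave aside how near either level comes to the truth.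

The gap of this pair moves by 1.5 kcal/mol, which lies beyond the 1.0 kcal/mol that covers eight cases of ten; the pair's order, called at B3LYP-D3(BJ)/def2-SVP, comes too close to call at ωB97M-V/def2-TZVP.

How often such an estimate holds was counted on some computed cases of the class; for further cases it may hold less often.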